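`c1c(Br)c(OC[CH:4]=[CH2:7])[c:3]c(Nc2ncnn3c2c(C)c(c3)C(=O)OC)c1`

What does it cost C3, a ring carbon with an open valence, to bond to C7, the terminal carbon of the allyl group tethered through oxygen to the neighbouring ring carbon?

The step as drawn is `c1c(Br)c(OC[CH:4]=[CH2:7])[c:3]c(Nc2ncnn3c2c(C)c(c3)C(=O)OC)c1>>c1(c2[c:3]([CH2:7][CH:4]CO2)c(cc1)Nc1c2c(C)c(C(OC)=O)cn2ncn1)Br`. As drawn, the step is a closure of a six-membered ring by an aryl radical on an allyl group.

Which bonds change? C7-C3 forms, and C7-C4 turns into a single bond. The new ring holds C3, C7, C4, the methylene carbon, the oxygen and the ring carbon that bears this oxygen. In the product, C4 is the radical centre.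

What stands around the reacting atoms? C3 lies between the ring carbon carrying the allyl oxygen and the ring carbon carrying the amino nitrogen. Bromine sits on the other neighbour of the oxygen-bearing carbon. The amino nitrogen links this ring to a fused pair of nitrogen-containing rings with a methyl and an ester group.

What does the double bond look like in the reactant? The allyl group has C7-C4 of length 1.32 Å at the reactant end of the path.

How far apart are the two carbons at the saddle point, and what has become of that double bond? The saddle point shows C7-C3 measuring 2.32 Å in the transition structure, with C7-C4 at 1.34 Å at the saddle.

And in the product? The new ring shows C7-C3 of length 1.51 Å at the end of the path and C7-C4 measuring 1.48 Å at the path's end.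

How high is the climb? For the energies, numbers mean gas-phase electronic energy, counted from the starting minimum. The neural network potential OrbMol v2 yielded both energies and geometries. Bonding C3 to C7 faces a 9.5 kcal/mol barrier. The path was traced from a single starting conformer.

Where does the step finish? The ring closure comes with a reaction energy of -36.7 kcal/mol between the two end minima. The potential aims to copy ωB97M-V with def2-TZVPD.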